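Start with the drawing, `COC(=O)[C:2]1=[C:7](C(C)C)[N:6](C)[C:4](=[O:9])[C:8]1=[O:10]>>COC(=O)[C:2](/[C:7](C(C)C)=[N:6]/C)=[C:8]=[O:10].[C-:4]#[O+:9]`, and with what sits on the reacting atoms. C2 carries a methyl ester group and is bonded to C7 and C8. C7 carries an isopropyl group. N6 carries a methyl group. C4 and C8 carry no carbon substituent outside the ring: each is a carbonyl carbon, C4 with O9 and C8 with O10. The reactant `COC(=O)[C:2]1=[C:7](C(C)C)[N:6](C)[C:4](=[O:9])[C:8]1=[O:10]` is one ring of five members, running C2, C7, N6, C4, C8 and back to C2. The ring double bond lies between C2 and C7. The two carbonyl carbons are bonded to each other, and C4 has the ring nitrogen N6 as its other neighbour. So C4 sits between a nitrogen bearing a methyl group and a second carbonyl carbon.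

The step drawn here, read from left to right, is a loss of carbon monoxide from a pyrrole-2,3-dione to an imidoylketene.

Now bond by bond, for my own later use. The ring opens at two places, and both are on C4: N6-C4 breaks and C4-C8 breaks. That frees C4 and O9 as the small product, `[C-:4]#[O+:9]`. C4-O9 is drawn double in the ring and triple in that product.

What remains is the open chain `C/[N:6]=[C:7](/[C:2](=[C:8]=[O:10])C(=O)OC)C(C)C`. N6-C7 rises to a double bond, which gives the imidoyl part: C7 with its isopropyl group, N6 with its methyl group. C2-C7 drops to a single bond. C8-C2 rises to a double bond, which gives the ketene part: C2, C8 and O10 in a row. Two bonds break and none forms between atoms that were apart in the reactant. The other listed changes are changes of order between neighbours already bonded. The methyl ester group stays on C2, the isopropyl group on C7 and the methyl group on N6. One molecule goes in and two come out, and C2 now bears the ester group and the imidoyl part as its two substituents.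

Energies are electronic, at B3LYP-D3(BJ)/def2-SVP in the gas phase, counted from the minimum at the reactant end of the path; how far a bond has come means the share made of its change in Wiberg bond order between the path's two ends. The step has a barrier of 49.2 kcal/mol and a reaction energy of +38.2 kcal/mol. At the saddle point N6-C4 measures 2.10 Å (bond order 0.30) and C4-C8 measures 2.28 Å (bond order 0.23). At the saddle point the two breaking bonds have come 74% of their way on the mean; its class, 128 steps computed alike, has a median of 74%, with eight of ten from 72% to 77%: this step lies inside that span. Up to a reaction energy of +37.8 kcal/mol, their median, these steps make up the less uphill half, with saddle points at a median of 73%; the other half at 75%: in this class the bonds have come less far at the saddle points of the less uphill steps; this step is of the more uphill half. Three classes, computed alike and ordered by their median reaction energies, each with that median and, behind it, the median of how far the bonds have come at its saddle points: 133 steps of the kind a reduction of a carbonyl group by a borane (hydride from boron to carbon): -41.1 kcal/mol, 31%; 162 steps of the kind a [3,3]-sigmatropic rearrangement of an allylic cyanate or thiocyanate to an isocyanate or isothiocyanate: -29.8 kcal/mol, 38%; this step's own class, 128 steps: +37.8 kcal/mol, 74%. Eight of ten or more of the steps of this step's class keep within 3 points of its median; allow for as much on a next step of the class; less far the less uphill that next step is. With the geometries unchanged, a better level, ωB97M-V/def2-TZVP, gives this step a reaction energy of +29.6 kcal/mol. At ωB97M-V/def2-TZVP the median reaction energy for this step's class would be about +29 kcal/mol in place of +37.8 kcal/mol.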